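`C[C:8]#[N+:7][S-:1].C[C:3](C)=[CH:6]C1CC1`

Let us look at what sits on the reacting atoms. On one partner, C8 carries a methyl group and is triple-bonded to N7, which bears the positive charge, and S1 at the end of the chain bears the negative charge. On the other partner, C3 carries two methyl groups and is double-bonded to C6, which carries one hydrogen and a cyclopropyl group. We write the step as `C[C:8]#[N+:7][S-:1].C[C:3](C)=[CH:6]C1CC1>>C[C:8]1=[N:7][S:1][C@@H:6](C2CC2)[C:3]1(C)C`. The step drawn here, read from left to right, is a 1,3-dipolar cycloaddition of a nitrile sulfide to an alkene. C8-C3 and S1-C6 form. The product is a five-membered ring.

How high should the climb be, from these structures alone? The forecaster reasoned that a nitrile sulfide is an intrinsically reactive dipole with a small frontier gap. It thought that the alkene, with its alkyl substituents and cyclopropyl group, should suit a dipole with an electrophilic carbon end. The gem-dimethyl group on C3 and the cyclopropyl group on C6 should push the barrier up against that. For the whole step, the forecaster reasoned that a high-energy dipole and an alkene pi bond are traded for two new sigma bonds and a stable cyclic imine. Lost alkene substitution and a new quaternary ring carbon should trim that gain slightly, and the step should still run downhill.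

Time to turn to the calculation. What follows is electronic energy at ωB97M-V/def2-TZVP on geometries from B3LYP-D3(BJ)/def2-SVP in the gas phase wherever nothing else is named, with each barrier counted from the separated molecules. The climb comes out as a 13.9 kcal/mol barrier in electronic energy above the separated molecules at ωB97M-V/def2-TZVP//B3LYP-D3(BJ)/def2-SVP in the gas phase. The blind forecast of 17.0 kcal/mol for the barrier in electronic energy above the separated molecules at ωB97M-V/def2-TZVP//B3LYP-D3(BJ)/def2-SVP in the gas phase came out 3.1 kcal/mol too high.

Now we walk through the kinds of energy. Adding zero-point energy, we write a 14.9 kcal/mol barrier in electronic energy with zero-point energy above the separated molecules at ωB97M-V/def2-TZVP//B3LYP-D3(BJ)/def2-SVP in the gas phase. Enthalpy gives a 14.4 kcal/mol barrier in enthalpy above the separated molecules at ωB97M-V/def2-TZVP//B3LYP-D3(BJ)/def2-SVP in the gas phase. Passing to free energy, we have a 26.9 kcal/mol barrier in free energy (harmonic, 1 atm) above the separated molecules at ωB97M-V/def2-TZVP//B3LYP-D3(BJ)/def2-SVP in the gas phase. Treating the low modes differently, we arrive at a 27.5 kcal/mol barrier in free energy (low modes after Grimme, 1 atm) above the separated molecules at ωB97M-V/def2-TZVP//B3LYP-D3(BJ)/def2-SVP in the gas phase. The standard state is the reference concentration or pressure at which every species in a free energy is taken to stand, and for dissolved molecules the convention is molar. On that footing the board carries a 25.0 kcal/mol barrier in free energy (harmonic, 1 M) above the separated molecules at ωB97M-V/def2-TZVP//B3LYP-D3(BJ)/def2-SVP in the gas phase. With the low modes treated as before, we note a 25.6 kcal/mol barrier in free energy (low modes after Grimme, 1 M) above the separated molecules at ωB97M-V/def2-TZVP//B3LYP-D3(BJ)/def2-SVP in the gas phase.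

From where do we count? The board now takes a 21.2 kcal/mol barrier in electronic energy above the complex of the two partners at ωB97M-V/def2-TZVP//B3LYP-D3(BJ)/def2-SVP in the gas phase. In free energy the same zero carries a 24.3 kcal/mol barrier in free energy (harmonic, 1 atm) above the complex of the two partners at ωB97M-V/def2-TZVP//B3LYP-D3(BJ)/def2-SVP in the gas phase. As for the distance between the two zeros, counted from the complex of the two partners the barrier in electronic energy at B3LYP-D3(BJ)/def2-SVP in the gas phase is 8.8 kcal/mol higher than counted from the separated molecules. Keep basis-set superposition in mind: with a double-zeta basis, partners that sit close use each other's basis functions, so the complex and the saddle point both come out a few kcal/mol too low relative to the separated molecules.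

Now to where the step leads. We reach a -49.4 kcal/mol reaction energy in electronic energy between the separate, relaxed molecules of the two sides at ωB97M-V/def2-TZVP//B3LYP-D3(BJ)/def2-SVP in the gas phase. The blind forecast of -44.0 kcal/mol for the reaction energy in electronic energy between the separate, relaxed molecules of the two sides at ωB97M-V/def2-TZVP//B3LYP-D3(BJ)/def2-SVP in the gas phase came out 5.4 kcal/mol too high. We then have a -41.8 kcal/mol reaction energy in electronic energy between the minima at the two ends of the path at ωB97M-V/def2-TZVP//B3LYP-D3(BJ)/def2-SVP in the gas phase. We also note a -32.2 kcal/mol reaction energy in electronic energy between the minima at the two ends of the path at B3LYP-D3(BJ)/def2-SVP in the gas phase.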